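`COC(=O)CC[C@@H:5]([CH2:1]C)[O:8][C:3](SC)=[S:7]>>COC(=O)CC/[CH:5]=[CH:1]\C.CS[C:3](=[O:8])[SH:7]`

`CS[C:3]([O:8][C@@H:5](CC(=O)C(F)(F)F)[CH2:1]C)=[S:7]>>C/[CH:1]=[CH:5]\CC(=O)C(F)(F)F.CS[C:3](=[O:8])[SH:7]`

Each of the two reactions drawn here, read from left to right, is a Chugaev elimination.

The (methoxycarbonyl)methyl member and the trifluoroacetyl member contain the same reacting core: a methyl xanthate in which O8 joins the secondary carbon C5 to the thiocarbonyl carbon C3, and C3 bears a methylsulfanyl group and the doubly bonded sulfur S7. C5 also holds a hydrogen, an ethyl group whose methylene carbon is C1, and a methylene group that opens the side chain. In both members, S7 takes up H1 from C1: H1-S7 forms and H1-C1 breaks. C5-O8 breaks in the same step. C1-C5 rises to a double bond, O8-C3 rises to a double bond, and C3-S7 drops to a single bond. The atoms H1, C1, C5, O8, C3 and S7 form a ring of six atoms at the transition state. The one changed group stands on the side-chain methylene. In the (methoxycarbonyl)methyl member, that methylene carries a second methylene bearing the methyl ester; in the trifluoroacetyl member, it carries a ketone carbonyl bonded to a trifluoromethyl group. The changed group is attached to a neighbour of C5 and to no reacting atom. The (methoxycarbonyl)methyl member gives an unsaturated methyl ester, and the trifluoroacetyl member gives an unsaturated trifluoromethyl ketone, each with C1-C5 drawn as a cis double bond. The other product is common to both: C3 holds the methylsulfanyl group, O8 as a carbonyl oxygen, and S7 bearing the former H1.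

One set of geometries, from B3LYP-D3(BJ)/def2-SVP, serves both levels; two barriers that lie 1.0 kcal/mol or less apart count as too close to call; all barriers here are electronic energies in the gas phase; for either member a barrier is the height above the reactant at its lowest located minimum. For the (methoxycarbonyl)methyl member the barrier at B3LYP-D3(BJ)/def2-SVP is 36.3 kcal/mol, for the trifluoroacetyl member it is 37.9 kcal/mol; the (methoxycarbonyl)methyl member's is the lower by 1.6 kcal/mol. At ωB97M-V/def2-TZVP, the (methoxycarbonyl)methyl member has a barrier of 41.1 kcal/mol and the trifluoroacetyl member one of 45.1 kcal/mol, a gap of 4.0 kcal/mol with the (methoxycarbonyl)methyl member as the lower. The barriers move by +4.8 kcal/mol for the (methoxycarbonyl)methyl member and by +7.2 kcal/mol for the trifluoroacetyl member between B3LYP-D3(BJ)/def2-SVP and ωB97M-V/def2-TZVP; with its sign, as the trifluoroacetyl member's barrier less the (methoxycarbonyl)methyl member's, the gap reads +1.6 kcal/mol and then +4.0 kcal/mol: a move of 2.4 kcal/mol. Taking the counted pairs of the class together, 116 pairs of 135 reactions, a gap moves by 0.7 kcal/mol in the median where a barrier moves by 6.0 kcal/mol (sizes alone), and by 1.3 kcal/mol or less in eight pairs of ten; 84 of the pairs have a gap that is called at B3LYP-D3(BJ)/def2-SVP: at ωB97M-V/def2-TZVP the order is kept in 69 of these, turned round in none and too close to call in 15; this pair is among those counted. As for a further pair of this class, what the gap is at B3LYP-D3(BJ)/def2-SVP serves as the estimate at ωB97M-V/def2-TZVP, and eight of ten stay within 1.3 kcal/mol of that; a barrier by itself moves by 6.0 kcal/mol in the median, at least twice as far as a gap (0.7 kcal/mol); how true either level is lies outside these numbers. This pair's own move of the gap, 2.4 kcal/mol, lies beyond the 1.3 kcal/mol that covers eight cases of ten; and the order stands: the lower barrier is the (methoxycarbonyl)methyl member's at B3LYP-D3(BJ)/def2-SVP and at ωB97M-V/def2-TZVP.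

How often such an estimate holds was counted on some computed cases of the class; for further cases it may hold less often.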